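The forecaster had before it the drawn structures, the list of bonds that change, and the level and medium of the calculation to come; it had no energy, no length and no bond order. The reactant is `CN(N)C(C)(N)N`, written with labels as `C[N:7]([NH2:9])[C:2](C)(N)[NH2:4]`. C2 carries a methyl group, an unlabelled amino group, the amino nitrogen N4 with its hydrogen H4, and the hydrazine nitrogen N7. N7 bears a methyl group and is bonded to N9, which holds H9. The products are the amidine `[H]/[N:4]=[C:2](\C)N`, the diazene `[H]/[N:9]=[N:7]\C` and dihydrogen `[H][H]`. To get there, C2-N7 breaks, N4-H4 breaks, N9-H9 breaks, and H9-H4 forms. C2-N4 rises to a double bond and N7-N9 rises to a double bond. The six atoms H9, N9, N7, C2, N4 and H4 close a ring at the transition state.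

From these structures the forecaster reasoned that the fragmentation would run through this six-membered array in a single motion. It reasoned that the remaining amino group on C2 should stabilise the developing imine carbon and that the amidine would be a well-delocalised product. The forecaster thought that the hydrazine-type bond N9-H9 should be comparatively cheap to break. Against this, the forecaster argued that three sigma bonds would have to break at once and that the two hydrogens would start apart from each other. It reasoned that the diazene should not be an especially stable product. The forecaster concluded that the barrier would be high, though eased somewhat by the amidine. For the geometry, it expected H9-H4 to be on the way to its final length at the saddle point and N9-H9 to be stretched from its starting value. The forecaster judged that bond making and bond breaking would be roughly in balance, so that the transition state should lie in the middle of the path.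

The geometry comes before the energy. The calculation starts from N9-H9 at 1.03 Å at the reactant end of the path and C2-N7 at 1.51 Å. At the saddle point it gives lengths of 1.10 Å for H9-H4 and 1.20 Å for N4-H4 and 2.38 Å for C2-N7 and 1.62 Å for N9-H9 at the transition state. The new bond ends as H9-H4 at 0.77 Å at the product end of the path. For the electronic side a convention is needed: by bond order is meant the Wiberg bond order in the IAO basis, by charge the IAO charge, at B3LYP-D3(BJ)/def2-SVP. The calculation then finds that C2-N7 has made 83% of its change in bond order at the transition state, while H9-H4 has made 35% of its change in bond order. For the two bonds from nitrogen to hydrogen, N9-H9 has made 63% of its change in bond order, and N4-H4 has made 41% of its change in bond order. Bond breaking thus runs ahead of the making of H9-H4, whereas the forecaster had expected a rough balance. The departing hydrogen H9 is worth a look as well: the calculation gives 0.20 e on H9 at the reactant end of the path and then -0.18 e on H9 at the transition state. As for the course of the path, along the path the bonds change in one stage, and along the path H9-H4 lags behind C2-N7. Over the whole set, on average the four forming and breaking bonds stand at 56% of their change in bond order at the transition state.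

The question of height remains, and here energies are given in electronic energy at ωB97M-V/def2-TZVP//B3LYP-D3(BJ)/def2-SVP in the gas phase, unless something else is named, and a barrier is counted from the minimum at the reactant end of the path. The calculation gives a barrier of 74.9 kcal/mol in electronic energy above the minimum at the reactant end of the path at ωB97M-V/def2-TZVP//B3LYP-D3(BJ)/def2-SVP in the gas phase. For the whole step it gives a reaction energy of 34.2 kcal/mol in electronic energy between the minima at the two ends of the path at ωB97M-V/def2-TZVP//B3LYP-D3(BJ)/def2-SVP in the gas phase.

The guesses can now be taken one at a time. On the energy, the blind forecast of 48.0 kcal/mol for the barrier in electronic energy above the minimum at the reactant end of the path at ωB97M-V/def2-TZVP//B3LYP-D3(BJ)/def2-SVP in the gas phase came out 26.9 kcal/mol too low. On the new bond between the two hydrogens, the blind forecast of 1.00 Å for H9-H4 at the transition state came out 0.10 Å too short, which counts as a hit. On the hydrazine bond to hydrogen, the forecast of 1.40 Å for N9-H9 came out 0.22 Å too short. On the place of the saddle point along the path, the blind forecast that the transition state would be central holds: the saddle point is central.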